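In `COC(=O)[CH:6]=[N+:7]=[N-:8]` the ester group sits on C6, and C6 is joined to N7, which is joined to the end nitrogen N8. In `CCCC[C:3]#[CH:4]` a butyl chain sits on C3, and C4 carries a hydrogen. The reaction as drawn is `COC(=O)[CH:6]=[N+:7]=[N-:8].CCCC[C:3]#[CH:4]>>CCCC[C:3]1=[CH:4][C@H:6](C(=O)OC)[N:7]=[N:8]1`.

Which bonds change? C6-C4 forms and N8-C3 forms, so a ring of five atoms closes in the product. C6-N7 drops to a single bond, and the triple bond C4-C3 becomes a double bond. As drawn, from left to right, this step is a 1,3-dipolar cycloaddition of a diazo compound to an alkyne.

What should the energies look like from the structures alone? The forecaster reasoned that alkynes would be less reactive partners than activated alkenes. It reasoned that a simple alkyl-substituted alkyne would bring no electronic activation, and that the barrier should reflect this. The reaction should run strongly downhill because two strong sigma bonds would form and the charge separation of the diazo group would be discharged. That gain should be tempered because the product would be a non-aromatic tautomer.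

How high is the climb, then? The setting, unless another is named: electronic energy, ωB97M-V/def2-TZVP//B3LYP-D3(BJ)/def2-SVP, the gas phase, with a barrier measured from the separated molecules. The saddle point stands at a 19.5 kcal/mol barrier above the separated molecules, in electronic energy at ωB97M-V/def2-TZVP//B3LYP-D3(BJ)/def2-SVP in the gas phase. The blind forecast of 17.5 kcal/mol for the barrier in electronic energy above the separated molecules at ωB97M-V/def2-TZVP//B3LYP-D3(BJ)/def2-SVP in the gas phase was 2.0 kcal/mol too low, which counts as a hit.

From where is that climb counted? A second zero lies at the reactant end of the path. From that zero the saddle point stands at a 24.2 kcal/mol barrier above the complex of the two partners, in electronic energy at ωB97M-V/def2-TZVP//B3LYP-D3(BJ)/def2-SVP in the gas phase.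

How far apart do the two zeros lie? Counted from the complex of the two partners the barrier in electronic energy at B3LYP-D3(BJ)/def2-SVP in the gas phase is 6.6 kcal/mol higher than counted from the separated molecules. The depth of the complex is no sharp number here: in a double-zeta basis close partners borrow each other's basis functions, and that lowers both the complex and the transition state by a few kcal/mol against the separated molecules.

What do other levels make of the same geometries? On the geometries optimised at B3LYP-D3(BJ)/def2-SVP, the saddle point's and those of the minima on both sides, the barrier in electronic energy above the separated molecules in the gas phase comes to 15.7 kcal/mol at B3LYP-D3(BJ)/def2-SVP, 14.1 kcal/mol at B3LYP-D3(BJ)/6-31G(d), 19.6 kcal/mol at M06-2X/6-311+G(d,p), 20.0 kcal/mol at ωB97X-D/6-311+G(d,p) and 19.5 kcal/mol at ωB97M-V/def2-TZVP. Taken one at a time, from B3LYP-D3(BJ)/def2-SVP to B3LYP-D3(BJ)/6-31G(d)//B3LYP-D3(BJ)/def2-SVP the barrier, counted from the separated molecules, falls by 1.6 kcal/mol; both barriers are in electronic energy in the gas phase. In the other direction, from B3LYP-D3(BJ)/def2-SVP to M06-2X/6-311+G(d,p)//B3LYP-D3(BJ)/def2-SVP the barrier, counted from the separated molecules, rises by 3.9 kcal/mol; both barriers are in electronic energy in the gas phase. From B3LYP-D3(BJ)/def2-SVP to ωB97X-D/6-311+G(d,p)//B3LYP-D3(BJ)/def2-SVP the barrier, counted from the separated molecules, rises by 4.3 kcal/mol; both barriers are in electronic energy in the gas phase.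

What does a surrounding medium do to the count? The barrier, counted from the separated molecules, rises by 2.2 kcal/mol on the way from the gas phase into a conductor-like polarizable continuum model of acetonitrile, at B3LYP-D3(BJ)/def2-SVP, in electronic energy; the barrier, counted from the separated molecules, rises by 1.2 kcal/mol on the way from the gas phase into the SMD (solvation model based on density) continuum model of acetonitrile, at B3LYP-D3(BJ)/def2-SVP, in electronic energy. The barrier, counted from the separated molecules, rises by 1.2 kcal/mol on the way from the gas phase into a conductor-like polarizable continuum model of toluene, at B3LYP-D3(BJ)/def2-SVP, in electronic energy; the barrier, counted from the separated molecules, moves by 0.5 kcal/mol on the way from the gas phase into the SMD (solvation model based on density) continuum model of toluene, at B3LYP-D3(BJ)/def2-SVP, in electronic energy: the two values count as about the same.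

Where does the step lead? The path ends with a -43.1 kcal/mol reaction energy between the minima at the two ends of the path, in electronic energy at ωB97M-V/def2-TZVP//B3LYP-D3(BJ)/def2-SVP in the gas phase. The geometry's own level gives a -39.0 kcal/mol reaction energy between the minima at the two ends of the path, in electronic energy at B3LYP-D3(BJ)/def2-SVP in the gas phase. The step delivers a -47.6 kcal/mol reaction energy between the separate, relaxed molecules of the two sides, in electronic energy at ωB97M-V/def2-TZVP//B3LYP-D3(BJ)/def2-SVP in the gas phase. The blind forecast of -38.0 kcal/mol for the reaction energy in electronic energy between the separate, relaxed molecules of the two sides at ωB97M-V/def2-TZVP//B3LYP-D3(BJ)/def2-SVP in the gas phase was 9.6 kcal/mol too high.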